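`C=C[C:4]#[N+:6][O-:2].C/[CH:7]=[N:1]/c1ccccc1>>C=C[C:4]1=[N:6][O:2][C@@H:7](C)[N:1]1c1ccccc1`

`[CH:4]#[N+:6][O-:2].C/[CH:7]=[N:1]/c1ccccc1>>C[C@@H:7]1[O:2][N:6]=[CH:4][N:1]1c1ccccc1`

One class holds both reactions shown: taken from left to right as drawn, either one is a 1,3-dipolar cycloaddition of a nitrile oxide to an imine.

In the vinyl member and the hydrogen member alike, the left-hand side holds the same imine, with a double bond between C7 and N1, a methyl group and a hydrogen on C7, and a phenyl ring on N1. Beside it stands a nitrile oxide, the chain C4, N6, O2, with a triple bond between C4 and N6, a positive formal charge on N6 and a negative formal charge on O2. The right-hand side of each reaction holds one molecule, a ring of five atoms made up of C4, N6, O2, C7 and N1, and it carries no formal charges. Two bonds are new in that ring: C4-N1 and O2-C7. C4-N6 is a triple bond on the left-hand side and a double bond on the right-hand side, and C7-N1 drops to a single bond. None of the drawn connections between atoms is lost. The one group that is changed stands on C4: a vinyl group in the vinyl member, a hydrogen in the hydrogen member. On both sides of each reaction, that group sits directly on C4, an atom whose bonds change.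

Reactants and products keep the structures optimised at B3LYP-D3(BJ)/def2-SVP, at whichever level their energy is computed; two reaction energies within 1.0 kcal/mol of each other are too close to call; otherwise the more negative one is named as the lower; either member's reaction energy is a difference between the separate, relaxed molecules of the two sides: right-hand side less left-hand side; the reaction energies compared are electronic ones, for the gas phase.

At B3LYP-D3(BJ)/def2-SVP the vinyl member shows a reaction energy of -39.2 kcal/mol, the hydrogen member one of -41.1 kcal/mol; the two differ by 1.9 kcal/mol, with the hydrogen member the lower.

At B3LYP-D3(BJ)/def2-TZVP, -34.1 kcal/mol is computed as the reaction energy of the vinyl member, -36.4 kcal/mol as that of the hydrogen member; the two differ by 2.3 kcal/mol, with the hydrogen member the lower.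

On paper, the hydrogen member's reaction forwards and the vinyl member's backwards add up to an exchange, whose energy is the hydrogen member's reaction energy less the vinyl member's.

From B3LYP-D3(BJ)/def2-SVP to B3LYP-D3(BJ)/def2-TZVP, +5.1 kcal/mol is the shift of the vinyl member's reaction energy and +4.7 kcal/mol that of the hydrogen member's: the difference goes from -1.9 kcal/mol to -2.3 kcal/mol, a change of 0.4 kcal/mol.

Within the class (81 counted pairs from 67 reactions), a pair's difference changes by a median of 0.6 kcal/mol, against 5.4 kcal/mol for a reaction energy alone, both as sizes; in eight pairs out of ten the change is 1.3 kcal/mol or less; ranking is possible at B3LYP-D3(BJ)/def2-SVP for 67 pairs: at B3LYP-D3(BJ)/def2-TZVP the ranking comes out the same in 59, opposite in none, too close to call in 8; the pairs counted for the class include this pair.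

For a pair of the class that was not counted, carry the difference at B3LYP-D3(BJ)/def2-SVP over unchanged; eight times out of ten the difference at B3LYP-D3(BJ)/def2-TZVP lies within 1.3 kcal/mol of that; of the 67 ranked pairs the ranking survives in 59; one reaction energy alone shifts by 5.4 kcal/mol in the median, at least double the 0.6 kcal/mol of a difference; the counts compare one setting with the other and give no verdict on either level.

This pair: a change of 0.4 kcal/mol in the difference, within the 1.3 kcal/mol that covers eight pairs in ten; the hydrogen member stays the lower member, at B3LYP-D3(BJ)/def2-SVP and at B3LYP-D3(BJ)/def2-TZVP.

How often such an estimate holds was counted on some computed cases of the class; for further cases it may hold less often.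

B3LYP-D3(BJ)/def2-TZVP puts the reaction energies too high: on the same geometries ωB97M-V/def2-TZVP gives -44.7 kcal/mol for the vinyl member and -44.6 kcal/mol for the hydrogen member. By those values the two reaction energies are too close to rank.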